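Bonds to make and break, read from the labels: `COC(=O)c1ccc(/[N:7]=[C:2](\C)[O:6][C:3](C)=O)cc1>>COC(=O)c1ccc([N:7]([C:2](C)=[O:6])[C:3](C)=O)cc1`. The step drawn here, read from left to right, is a Mumm rearrangement. N7-C3 is new on the product side and O6-C3 is gone from it, one bond formed and one broken, both at C3. The left side is one molecule: a benzene ring with a methyl ester on one carbon and N7 on the carbon opposite. N7 is doubly bonded to C2. O6 bridges C2 and C3, and C3 is the carbonyl carbon of an acetyl group. C2 also bears a methyl group. O6 and N7 are both bonded to C2, so the old partner of C3 and its new partner sit on one carbon. The right side is one molecule as well, an isomer of the left, made of the same atoms. There N7 is a nitrogen with three single bonds, one to the ring, one to C2 and one to C3. C2-O6 rises to a double bond, so O6 is now a carbonyl oxygen on C2. C2-N7 drops to a single bond. C2 and C3 are then the carbonyl carbons of two acetyl groups on the one nitrogen, an imide. No atom on either side bears a formal charge.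

In this class one molecule becomes another; energies, geometries and harmonic frequencies alike come from B3LYP-D3(BJ)/def2-SVP, gas phase; for both reaction energies the reactant side's energy is taken off the product side's: a difference between the reactant and the product, each at its lowest located minimum. A correction of +0.6 kcal/mol leads from this step's reaction energy of -13.2 kcal/mol in electronic energy to -12.6 kcal/mol with zero-point energy. Every vibration keeps some energy even at absolute zero, its zero-point energy; the number of molecules stays the same, so no free motion is traded for vibration: the correction comes from vibrations that have grown stiffer or softer. Whatever the class, over 14,077 computed steps in which one molecule becomes another, the largest with 26 non-hydrogen atoms, the corrections centre on a median of 0.0 kcal/mol, with four in five between -0.9 kcal/mol and +1.8 kcal/mol; a step of an unknown class can go by its electronic reaction energy alone, give or take 1.8 kcal/mol. Counting this class alone, 147 steps give a median correction of +0.9 kcal/mol, four in five between +0.4 kcal/mol and +1.1 kcal/mol; the step told here stands inside that range. The finer rule puts the reaction energy with zero-point energy of a further step of the class at its electronic reaction energy plus 0.9 kcal/mol, margin 0.5 kcal/mol (how far that range reaches from its median); both margins are on the correction between the two kinds of energy, neither on the level's own error. Here the rule by the count of molecules leaves -13.2 kcal/mol as it stands, and the calculation gives -12.6 kcal/mol: a gap of 0.6 kcal/mol, inside that rule's margin of 1.8 kcal/mol. With the class's median instead, -13.2 kcal/mol plus 0.9 kcal/mol makes -12.3 kcal/mol, 0.3 kcal/mol away from the computed -12.6 kcal/mol, inside the class's margin of 0.5 kcal/mol; on this step the class's rule is the closer of the two.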